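`c1ccc([C:6]2=[N:2][C@@H:5](c3cccnc3)[CH2:3]2)cc1`

The bonds that change are C3-C5, C3-C6, N2-C5 and C6-N2, in the reaction `c1ccc([C:6]2=[N:2][C@@H:5](c3cccnc3)[CH2:3]2)cc1>>c1ccc([C:6](/[N:2]=[CH:5]/c2cccnc2)=[CH2:3])cc1`. The step drawn here, read from left to right, is a four-electron ring opening of a 1-azetine. The reactant is a four-membered ring of C6, N2, C5 and C3, with one nitrogen among its ring atoms and one double bond, which joins C6 and N2. C6 carries a phenyl group. N2 bears neither hydrogen nor substituent, and its second ring neighbour is C5. C5 is a stereocentre, drawn as one enantiomer, and carries one hydrogen and a pyridine ring attached through the carbon meta to the pyridine nitrogen. C3 is a methylene group bonded to C5 and C6, and it closes the ring. The two ring carbons C6 and C5 thus hold the two substituents, with N2 between them on one side and C3 between them on the other. Neither the phenyl group nor the pyridine ring holds a labelled atom, and each is drawn unchanged on both sides of the arrow. Nothing is added and nothing leaves, so the product is an isomer of the reactant. C3-C5 breaks, and it is the one bond that is lost; no new connection between atoms forms. In the same step, C6-N2 drops to a single bond, while C3-C6 rises to a double bond and N2-C5 rises to a double bond. The product is an open chain: C3 is now a terminal methylene end, C6 keeps the phenyl group, and C5, with its hydrogen and the pyridine ring, is a stereocentre no longer. As drawn, C6 and the pyridine ring lie on opposite sides of N2-C5. Both barriers count from the reactant at its lowest located minimum, at B3LYP-D3(BJ)/def2-SVP in the gas phase, with geometries and harmonic frequencies of that level; in this class one molecule passes through the saddle point. Zero-point energy is what a molecule's vibrations keep at absolute zero; a barrier takes in its change from starting point to saddle point. 27.3 kcal/mol in electronic energy, 25.6 kcal/mol with zero-point energy: a correction of -1.7 kcal/mol. Four in five of 329 counted reactions of the class show a correction from -2.1 kcal/mol to -1.5 kcal/mol, median -1.8 kcal/mol. For a further reaction of the class: its electronic barrier less 1.8 kcal/mol, margin 0.3 kcal/mol: enough in at least four of five counted reactions. Here: 25.5 kcal/mol with the median correction, 25.6 kcal/mol by the calculation: 0.1 kcal/mol apart, inside the margin.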